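A: In `C[Si](C)(C)O[C@H]1C[C@H:5]2[CH:2]=[N:8][C@@H:9]1[N:3]=[N:7]2`, C9 carries N3 and N8, and the ring carbon next to C9 bears the trimethylsilyloxy group. C5 carries N7 and C2, and its other ring neighbour is a methylene. A double bond joins N3 to N7, and another joins C2 to N8.

B: And the step as drawn?

A: The step runs `C[Si](C)(C)O[C@H]1C[C@H:5]2[CH:2]=[N:8][C@@H:9]1[N:3]=[N:7]2>>C[Si](C)(C)O[C@H]1C[CH:5]=[CH:2][N:8]=[CH:9]1.[N:7]#[N:3]`. As drawn, from left to right, this step is a retro-Diels-Alder loss of dinitrogen from the bicyclic adduct of an azine and an alkene.

B: Which bonds change?

A: Two bonds break, C5-N7 and N3-C9. C5-C2 rises to a double bond, C9-N8 rises to a double bond, N3-N7 rises to a triple bond, and N8-C2 drops to a single bond. N7 and N3 leave as dinitrogen.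

B: What would one expect from the structures alone?

A: The forecaster reasoned that free dinitrogen would make the step strongly exothermic. It reasoned that the transition state should therefore come early.

B: And the two breaking bonds?

A: The forecaster argued that the lone pair on N8 would feed straight into C9 as N3-C9 stretched, a premise that is probably mistaken, since this lone pair lies in the imine plane, poorly aligned with the breaking bond. On that premise, it thought C5 would get only weaker allylic help from C2-N8. It expected N3-C9 to lengthen first and C5-N7 to follow within the same transition region. No intermediate should appear, so the path should run in one stage.

B: The barrier?

A: The forecaster judged that dinitrogen loss leading to a conjugated diene should be easy. It thought the supposed help at C9 should lower the barrier further.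

B: On what footing do the numbers stand?

A: Here the level is B3LYP-D3(BJ)/def2-SVP in the gas phase, energies are told in electronic energy and a barrier is measured from the minimum at the reactant end of the path, save where something else is named. Bond orders are Wiberg bond orders in the IAO basis.

B: How do C5-N7 and N3-C9 stand on the climb?

A: 5% of the way along the stretch of the path in which the bonds change, the electronic energy at B3LYP-D3(BJ)/def2-SVP in the gas phase lies 2.2 kcal/mol above the minimum at the reactant end of the path; C5-N7 measures 1.63 Å (bond order 0.83), N3-C9 measures 1.58 Å (0.86).

B: Where does the transition state lie?

A: The transition state is reached at 27% of the stretch of the path in which the bonds change.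

B: How high is it?

A: The calculation arrives at a barrier that comes to 10.6 kcal/mol above the minimum at the reactant end of the path, in electronic energy at ωB97M-V/def2-TZVP//B3LYP-D3(BJ)/def2-SVP in the gas phase. The path itself has a barrier that comes to 7.4 kcal/mol above the minimum at the reactant end of the path, in electronic energy at B3LYP-D3(BJ)/def2-SVP in the gas phase. The blind forecast of 28.0 kcal/mol for the barrier in electronic energy above the minimum at the reactant end of the path at B3LYP-D3(BJ)/def2-SVP in the gas phase was 20.6 kcal/mol too high.

B: How far have the breaking bonds gone there?

A: The blind forecast that the transition state would be early holds: at the transition state the two breaking bonds stand, on average, at 38% of their change in bond order; under 40% counts as early and over 60% as late, so it is early; the per cent of the stretch measures something else, the place on the way.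

B: Do the breaking bonds change together or one after the other?

A: C5-N7 reaches half of its change at 32% of the stretch of the path in which the bonds change. N3-C9 reaches half of its change at 37% of that stretch. The blind forecast that N3-C9 would change before C5-N7 along the path has the numbers leaning against it: they put C5-N7 ahead, though not by enough on every measure for a firm call.

B: And the course of the change along the path as a whole?

A: The forecast that the path would run in one stage holds: along the path the bonds change in one stage.

B: What do C5-N7 and N3-C9 measure beyond the transition state?

A: 49% of the way along the stretch of the path in which the bonds change, the electronic energy at B3LYP-D3(BJ)/def2-SVP in the gas phase lies 0.8 kcal/mol above the minimum at the reactant end of the path; C5-N7 measures 2.12 Å (bond order 0.26), N3-C9 measures 1.98 Å (0.31). From the point at 49% of that stretch the energy has 32.6 kcal/mol yet to fall to the minimum at the product end of the path. The calculation gives a -31.8 kcal/mol reaction energy between the minima at the two ends of the path, in electronic energy at B3LYP-D3(BJ)/def2-SVP in the gas phase.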